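Study notes, bonds to make and break in `Fc1ccc([C:4]#[N+:9][N-:6][C:3](c2ccccc2)=[O:2])cc1>>Fc1ccc(-[c:4]2[o:2][c:3](-c3ccccc3)[n:6][n:9]2)cc1`, by label: C4-O2 forms, C3-O2 drops to a single bond, N6-C3 rises to a double bond, and C4-N9 goes from the triple bond drawn in the reactant to a double bond, with the product's ring written in alternating single and double bonds. C4-O2 is the one new connection between atoms; the other three are pairs already joined.

As drawn, from left to right, this step is a ring closure of an N-acyl nitrile imine to a 1,3,4-oxadiazole.

Now the reactant, read along its chain. C4 carries the para-fluorophenyl group and is triply bonded to N9. N9 carries a formal plus charge and is bonded to N6, which carries a formal minus charge. N6 is bonded to C3, the carbonyl carbon, and C3 also carries a plain phenyl group and the double bond to O2. That makes an open chain of five atoms, C4, N9, N6, C3, O2, with O2 at one end and C4 at the other, and the two formal charges cancel, so the molecule is neutral overall. None of the five atoms carries a hydrogen. Reactant and product are isomers: nothing leaves and nothing is added, and the two aryl rings are the same on both sides. Joining the two ends of the chain gives the product's five-membered ring, in which O2 now bridges C3 and C4, C4 bears the para-fluorophenyl group, C3 bears the phenyl group, and both formal charges are gone.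

On geometries from B3LYP-D3(BJ)/def2-SVP throughout: electronic energies in the gas phase, with barriers from the reactant at its lowest located minimum. -1.2 kcal/mol: by so much this step's barrier moves from B3LYP/def2-SVP, 7.6 kcal/mol, to B3LYP-D3(BJ)/def2-SVP, 6.4 kcal/mol. The class's own record, 44 steps computed alike: a median move of -1.2 kcal/mol, eight of ten from -1.3 kcal/mol to -0.9 kcal/mol: this step lies inside that span. What to allow for on a next step of this class computed alike: 0.3 kcal/mol around the barrier at B3LYP/def2-SVP with the class's median added, as in eight of ten or more of these steps. For this step the sum is 6.4 kcal/mol and the barrier at B3LYP-D3(BJ)/def2-SVP 6.4 kcal/mol: 0.0 kcal/mol apart, within the allowance.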